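Start with what sits around the reacting atoms. The alkene partner `[CH2:7]=[C:9](C)C#N` has a methylene end, C7, and an inner carbon, C9, which carries a methyl group and the cyano group. The other partner, `C[NH:8][CH:3](C)[NH2:1]`, has one carbon, C3, that bears a methyl group and two nitrogens: N8 with its own methyl group, and N1 with the hydrogen H1. The products are `[H]/[N:1]=[CH:3]\C` and `C[NH:8][C:9](C)([CH3:7])C#N`. Reading one side against the other, N8-C9 forms and H1-C7 forms, while C3-N8 breaks and N1-H1 breaks. C3-N1 rises to a double bond and C9-C7 drops to a single bond. At the transition state the reacting atoms form a ring of six atoms.

What would one expect from the drawings alone? The forecaster reasoned that breaking a carbon-nitrogen single bond in a neutral molecule should be costly. It reasoned that the cyano group should polarise the double bond the other way round, so that the nitrogen would want the methylene end and the hydrogen the inner carbon. The forecaster concluded that the cyano group could give no help here, and it expected the barrier to be high on those grounds. The forecaster pictured the hydrogen roughly between its two partners. It thought N1 would be releasing the hydrogen as it takes on imine character, while C7 was thought to have little drive to accept it. The forecaster therefore expected N1-H1 to be somewhat further along than H1-C7 at the saddle point.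

The saddle point and the energies are the RGD1 data set's: electronic energies at B3LYP-D3/TZVP in the gas phase, each side as the set optimised it, each molecule on its own. The set assigned the saddle point to this reaction with a trained classifier and reports no path followed from it at a DFT level. Bond orders (Wiberg, IAO basis) and IAO charges are ours, at B3LYP-D3(BJ)/def2-SVP on the set's geometries.

How do the four bonds look at the saddle point? The optimised structure has lengths of 2.32 Å for H1-C7 and 1.57 Å for N8-C9 and 1.03 Å for N1-H1 and 1.65 Å for C3-N8 at the transition state. On the new bond to hydrogen, the forecast of 1.40 Å for H1-C7 is 0.92 Å shorter than the calculated value. The forecast of 1.32 Å for N1-H1 is 0.29 Å longer than the calculated value. The bond orders tell how much of each change is made: N8-C9 has made 86% of its change in bond order, and C3-N8 has made 22% of its change in bond order. For the hydrogen, N1-H1 has made 10% of its change in bond order, and H1-C7 has made 7% of its change in bond order. Comparing the two new bonds, at the transition state, N8-C9 is further along than H1-C7. Now the pair of bonds to H1. The blind forecast that N1-H1 would be further along than H1-C7 at the transition state stays open: the calculation does not settle it.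

How high is the climb? The calculation finds a 57.9 kcal/mol barrier above the separate reactants. As for the height, the blind forecast of 38.0 kcal/mol for the barrier lies 19.9 kcal/mol under the calculated value. The two sides compare with a reaction energy of -3.1 kcal/mol. The way back has a reverse barrier above the separate products that comes to 61.0 kcal/mol.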